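`CC(=O)N(C)[C:2]1=[CH:11][CH2:8][CH:4]=[CH:3][CH2:6]1>>CC(=O)N(C)[c:2]1[cH:11][cH:8][cH:4][cH:3][cH:6]1.[H][H]`

`F[C:2]1=[CH:11][CH2:8][CH:4]=[CH:3][CH2:6]1>>F[c:2]1[cH:11][cH:8][cH:4][cH:3][cH:6]1.[H][H]`

Read from left to right, both reactions drawn here are of one class: each is a loss of dihydrogen from a cyclohexa-1,4-diene to an arene.

Same in both: a six-membered carbon ring with two ring double bonds, C2 to C11 and C3 to C4. Between them sit two methylene carbons, C6 and C8, each with a hydrogen that reacts: H6 on C6, H8 on C8. The drawn change is identical in the two reactions. H8-H6 forms, while H8-C8 and C6-H6 break: one bond made, two broken. Around the ring, C8-C11, C8-C4, C2-C6 and C6-C3 gain double-bond character, and the ring ends up as a benzene ring.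

The one thing changed is the group on C2: an acetyl(methyl)amino group, attached through its nitrogen, in the acetyl(methyl)amino member, and a fluorine atom in the fluoro member. C2 carries no hydrogen and sits on none of the bonds that form or break. It is bonded directly to C6, which puts the group next to an atom that gives up a hydrogen, and C11 lies between C2 and C8. Products: dihydrogen in each case, plus the arene with the group still on C2, the acetyl(methyl)amino-substituted benzene for the acetyl(methyl)amino member and fluorobenzene for the fluoro member.

Either member's barrier starts from the reactant at its lowest located minimum; gaps of 1.0 kcal/mol or less are left uncalled; both levels use one set of geometries, optimised at B3LYP-D3(BJ)/def2-SVP; every barrier below is an electronic energy in the gas phase. The barriers at B3LYP-D3(BJ)/def2-SVP are 46.6 kcal/mol for the acetyl(methyl)amino member and 50.2 kcal/mol for the fluoro member: the two lie 3.6 kcal/mol apart, and the acetyl(methyl)amino member has the lower barrier. At B3LYP-D3(BJ)/def2-TZVP the calculation gives 47.2 kcal/mol for the acetyl(methyl)amino member and 50.9 kcal/mol for the fluoro member, a gap of 3.7 kcal/mol with the acetyl(methyl)amino member as the lower. Set against B3LYP-D3(BJ)/def2-SVP, B3LYP-D3(BJ)/def2-TZVP moves the acetyl(methyl)amino member's barrier by +0.6 kcal/mol and the fluoro member's by +0.7 kcal/mol; the gap, the fluoro member's barrier less the acetyl(methyl)amino member's, goes from +3.6 kcal/mol to +3.7 kcal/mol: a move of 0.1 kcal/mol. Over 107 counted pairs, made of 71 reactions of this class, 0.4 kcal/mol is the median size of a barrier's move and 0.1 kcal/mol that of a gap's; eight of ten gaps move by 0.4 kcal/mol or less; the order that is called at B3LYP-D3(BJ)/def2-SVP, in 45 pairs, stands at B3LYP-D3(BJ)/def2-TZVP in 41, is turned round in none and is too close to call in 4; the count takes in this pair too. As for a further pair of this class, take the gap at B3LYP-D3(BJ)/def2-SVP as the estimate of the gap at B3LYP-D3(BJ)/def2-TZVP, usually to within 0.4 kcal/mol; a single barrier is another matter: its median move, 0.4 kcal/mol, is at least twice the gap's, 0.1 kcal/mol; the 0.4 kcal/mol comes from the spread of the gaps' moves and says nothing of the error of either level. For this pair the gap's move is 0.1 kcal/mol: within the 0.4 kcal/mol that covers eight cases of ten; and the order stands: the lower barrier is the acetyl(methyl)amino member's at B3LYP-D3(BJ)/def2-SVP and at B3LYP-D3(BJ)/def2-TZVP.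

How often such an estimate holds was counted on some computed cases of the class; for further cases it may hold less often.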